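In `CC(=O)[N-:7]/[N+:5](C)=[N:8]/C.COC(=O)[CH:1]=[CH2:3]>>COC(=O)[C@@H:1]1[N:7](C(C)=O)[N:5](C)[N:8](C)[CH2:3]1` an acetyl group sits on N7, a methyl group on N5, a second methyl group on N8, and a methoxycarbonyl group on C1. The step drawn here, read from left to right, is a 1,3-dipolar cycloaddition of an azimine to an alkene. The three nitrogens of the azimine form an open chain with N5 in the middle and N7 and N8 at its ends. As drawn, N7 carries a formal negative charge, N5 carries a formal positive charge, and N5 is doubly bonded to N8. The alkene is methyl acrylate, with one hydrogen on C1 and two on C3. Two bonds form, N8-C3 and N7-C1, so the acetylated end of the chain is joined to the carbon with the ester group, and the other end to the methylene carbon. N8-N5 drops to a single bond, and C3-C1 drops to a single bond. The product carries no formal charges. It is a saturated five-membered ring of three adjacent nitrogens and two carbons, and C1 in it is a stereocentre drawn with one configuration.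

A solvent model enters by single points alone, on the geometries optimised in the gas phase; the barriers told here are electronic energies, all at B3LYP-D3(BJ)/def2-SVP; as its zero a barrier has the separated molecules. The barrier of this step is 3.9 kcal/mol in a conductor-like polarizable continuum model of acetonitrile, 2.8 kcal/mol in the SMD (solvation model based on density) continuum model of acetonitrile, a shift of -1.1 kcal/mol with the change of model. Looking at all 224 counted steps of this class, the shift of the barrier has -0.7 kcal/mol as its median and -1.2 kcal/mol to -0.3 kcal/mol as the span of eight in ten; this step, itself counted, lies within that span. If a further step of this class is in question, to get the barrier in the SMD model of acetonitrile, take 0.7 kcal/mol off the one in the conductor-like model of acetonitrile; the margin on that is 0.5 kcal/mol (so far does the span reach from its median); no error of a continuum model is in that margin, only the spread of the shift; at 0.5 kcal/mol the margin is over half of the median's 0.7 kcal/mol: the rule says which way the barrier shifts rather than how far. Worked through for this step, 3.9 kcal/mol less 0.7 kcal/mol equals 3.2 kcal/mol; in the SMD model of acetonitrile the calculation finds 2.8 kcal/mol; the two lie 0.4 kcal/mol apart, inside the margin; without the 0.7 kcal/mol of the rule the gap is 1.1 kcal/mol. On the same geometries the more reliable ωB97M-V/def2-TZVP puts this step's gas-phase barrier 9.4 kcal/mol higher than B3LYP-D3(BJ)/def2-SVP does.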